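Begin with me at the reactant end of the path, before any bond has started to change, and take the two molecules in turn: `[CH:8]#[N+:7][CH2-:3]` and `CC(=O)OC[C:5]#[C:1]C`. The step runs `[CH:8]#[N+:7][CH2-:3].CC(=O)OC[C:5]#[C:1]C>>CC(=O)OC[C:5]1=[C:1](C)[CH:8]=[N:7][CH2:3]1`. As drawn, from left to right, this step is a 1,3-dipolar cycloaddition of a nitrile ylide to an alkyne.

What does the ylide look like? It is three atoms in a row: C8, N7 and C3. C8 carries one hydrogen and is tied to N7 by a triple bond as drawn. N7 carries no hydrogen and bears the formal positive charge. C3 is a methylene end, joined to N7 by a single bond, and it bears the formal negative charge.

And the alkyne? C1 and C5 are its two triply bonded carbons, and neither carries a hydrogen. C1 bears a methyl group. C5 bears a methylene group, and the oxygen on that methylene belongs to an acetate ester. So the ester group stands on the substituent of C5, and the reacting carbons of the alkyne carry different groups.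

Which bonds must form? There are two. C8-C1 forms, joining the ylide's hydrogen-bearing carbon to the alkyne carbon with the methyl group. C3-C5 forms, joining the methylene end of the ylide to the alkyne carbon with the ester-bearing methylene. Does anything break outright? As drawn, nothing does. C1-C5, a triple bond in the alkyne, is a double bond in the product.

Now look at the product. It holds a five-membered ring, and you can walk around it: C1, C8, N7, C3, C5, and back to C1. C8 keeps its hydrogen and shares a double bond with N7. C3 keeps its two hydrogens and stands between N7 and C5. The formal charges of the ylide are gone, and the product is neutral as drawn. What sits where on the ring? The methyl group stands on C1, next to C8. The ester-bearing methylene stands on C5, next to C3. The acetate ester itself comes through the step as drawn with its own bonds unchanged.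

At B3LYP-D3(BJ)/def2-SVP in the gas phase: electronic energies, counted from the complex of the two partners; a bond's progress is the share made of its change in Wiberg bond order between the path's two ends. 14.4 kcal/mol is the barrier, -85.1 kcal/mol the reaction energy. At the saddle point C8-C1 measures 2.41 Å (bond order 0.22) and C3-C5 measures 2.50 Å (bond order 0.20). At the saddle point the two forming bonds have come 20% of their way on the mean; its class, 94 steps computed alike, has a median of 18%, with eight of ten from 15% to 20%: this step lies at the upper edge of that span, within a point of its end. Cut in two at their median reaction energy, -88.7 kcal/mol, these steps part so: the more downhill half has its saddle points at a median of 17%, the other half at 19%: in this class the bonds have come less far at the saddle points of the more downhill steps; this step is of the less downhill half. Its class beside two others computed alike, in the order of their median reaction energies; each gives that median and the median of how far the bonds have come at the saddle points: this step's own class, 94 steps: -88.7 kcal/mol, 18%; 376 steps of the kind a [2+2] cycloaddition of a ketene with a carbonyl compound to a beta-lactone: -30.4 kcal/mol, 34%; 89 steps of the kind a four-centre beta-elimination of a 2-substituted ethylsilane: -6.9 kcal/mol, 54%. In this step's class the bonds have come within 3 points of the class's median in eight of ten or more of the steps: so much to allow for on a next step of the class; less far the more downhill that next step is.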